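The bonds to be made and broken are read from the reaction as drawn: `C=C[CH2:5][CH2:8][N+:1](C)(C)[O-:9]>>C=C[CH:5]=[CH2:8].C[N:1](C)[OH:9]`. The step drawn here, read from left to right, is a Cope elimination. H5-O9 forms, H5-C5 breaks, C8-N1 breaks, and C5-C8 rises to a double bond. The left side is one molecule, `C=C[CH2:5][CH2:8][N+:1](C)(C)[O-:9]`, an amine oxide in which N1 carries the formal positive charge and O9 the formal negative charge. C5 and C8 are neighbouring methylene carbons of its chain: C8 is the carbon bonded to N1, and C5 is the carbon that holds H5 and carries a vinyl group. The oxygen that takes up H5 stands on N1, the atom that parts from C8. The right side is two neutral molecules, and neither formal charge remains. One is butadiene, `C=C[CH:5]=[CH2:8]`, a chain of four carbons that contains C5 and C8. The other is dimethylhydroxylamine, `C[N:1](C)[OH:9]`, in which H5 is the hydroxyl hydrogen on O9. Both reaction energies are differences between the separate, relaxed molecules of the two sides, product side less reactant side; throughout this class one molecule becomes two; the level is B3LYP-D3(BJ)/def2-SVP in the gas phase, for geometries and harmonic frequencies too; 298.15 K, every species an ideal gas at 1 atm. In electronic energy the reaction energy is 1.7 kcal/mol, in free energy -13.8 kcal/mol: this step's correction comes to -15.5 kcal/mol. -12.7 kcal/mol is the entropy term by itself: splitting one molecule into two trades vibration for translation and rotation; beside the entropy term stands -2.8 kcal/mol of zero-point energy and thermal enthalpy. Across all classes, over 8,144 computed steps in which one molecule becomes two (none larger than 24 non-hydrogen atoms), the correction has a median of -15.1 kcal/mol, and four in five lie between -17.1 kcal/mol and -13.3 kcal/mol; so a step of no known class is estimated by its electronic reaction energy less 15.1 kcal/mol, with 2.0 kcal/mol as the margin. That margin comes from the steps counted, most of which lose a small molecule, and does not hold for every class: many steps that split a molecule take off about 18 kcal/mol. The 66 steps counted for this class have their median correction at -17.1 kcal/mol, and four in five of the corrections lie between -18.4 kcal/mol and -16.2 kcal/mol; the step told here stands over that range. For a further step of the class: take 17.1 kcal/mol off its electronic reaction energy to obtain the one in free energy; margin 1.3 kcal/mol, as far as that range reaches from the median; such a margin covers the correction alone and says nothing of how accurate either reaction energy is. On this step the coarser rule gives -13.4 kcal/mol against -13.8 kcal/mol computed: 0.4 kcal/mol apart, inside the coarser rule's margin of 2.0 kcal/mol. The class's rule on this step: 1.7 kcal/mol less 17.1 kcal/mol gives -15.4 kcal/mol, 1.6 kcal/mol from the computed -13.8 kcal/mol, outside the class's margin of 1.3 kcal/mol; here the coarser rule comes nearer.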